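Start with what both reactions share. A central carbon with a formal positive charge carries two arms, each a carbon-carbon double bond, and the step ties the outer ends of those arms to each other. You can read it from the 2-furyl member, `c1coc([C+]([CH:9]=[CH2:8])[CH:6]=[CH2:7])c1>>c1coc(C2=[CH:6][CH2:7][CH2:8][CH+:9]2)c1`, and the 4-fluorophenyl member runs with the same labels, `Fc1ccc([C+]([CH:9]=[CH2:8])[CH:6]=[CH2:7])cc1>>Fc1ccc(C2=[CH:6][CH2:7][CH2:8][CH+:9]2)cc1`. What happens to the atoms? C8-C7 forms between the two methylene ends. C8-C9 drops to a single bond, C6-C7 drops to a single bond, and the bond between the central carbon and C6 rises to a double bond. Count around the product `[CH:6]1=C(c2ccco2)[CH+:9][CH2:8][CH2:7]1` and you find a five-membered ring. The formal charge, drawn on the central carbon in the reactant, is drawn on C9 in the product.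

What differs? One group on the central carbon: 2-furyl in one member, 4-fluorophenyl in the other. Where does it sit? That carbon is bonded to C6 and C9, and these two stand between it and C7 and C8, the atoms of the new bond. The changed group stands on neither atom of the new bond, and on neither neighbour of them.

You now have three questions. What does this swap do to the barrier? How long is the new bond at each saddle point? Where does each step end?

One convention for all the energies: unless something else is named, barriers are counted from the reactant at its lowest located minimum and given in electronic energy, in the gas phase, at ωB97M-V/def2-TZVP//B3LYP-D3(BJ)/def2-SVP. In the calculation, going from the 4-fluorophenyl member to the 2-furyl member raises the barrier in electronic energy above the reactant at its lowest located minimum at ωB97M-V/def2-TZVP//B3LYP-D3(BJ)/def2-SVP in the gas phase by 4.8 kcal/mol, from 12.4 kcal/mol to 17.2 kcal/mol.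

Now look at each saddle point. One convention for the bonds: bond orders are Wiberg bond orders in the IAO basis, at B3LYP-D3(BJ)/def2-SVP. Take C8-C7, the one bond that forms. How long is it there? In the optimised structures, C8-C7 at the transition state of the 2-furyl member, 2.07 Å, is shorter than that bond at the transition state of the 4-fluorophenyl member, 2.11 Å. And where on the path does each saddle point stand? The computed paths place it: the transition state is central in both members.

Now the end of each step. Between the two ends, the reaction energy in electronic energy between the reactant and the product, each at its lowest located minimum at ωB97M-V/def2-TZVP//B3LYP-D3(BJ)/def2-SVP in the gas phase for the 2-furyl member, -7.1 kcal/mol, is higher than that for the 4-fluorophenyl member, -12.3 kcal/mol.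

And the barriers from the geometry calculations themselves? As computed, the barrier in electronic energy above the reactant at its lowest located minimum at B3LYP-D3(BJ)/def2-SVP in the gas phase for the 4-fluorophenyl member, 14.9 kcal/mol, is lower than that for the 2-furyl member, 19.4 kcal/mol.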